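`CC(=O)[C:1]#[N+:9][O-:7].FC(F)(F)[C:2]#[CH:5]`

Student: How do I read the barrier of this reaction, and what margin do I keep on a further reaction of the same class?

Tutor: Start with the ring of five reacting atoms at the saddle point, C1, N9, O7, C5 and C2, and find those atoms in the reaction as drawn: `CC(=O)[C:1]#[N+:9][O-:7].FC(F)(F)[C:2]#[CH:5]>>CC(=O)[c:1]1[n:9][o:7][cH:5][c:2]1C(F)(F)F`. As drawn, from left to right, this step is a 1,3-dipolar cycloaddition of a nitrile oxide to an alkyne.

Take the two molecules one at a time. In `CC(=O)[C:1]#[N+:9][O-:7]`, C1 carries an acetyl group and is joined by a triple bond to N9. N9 bears a formal positive charge and is joined by a single bond to O7, which bears a formal negative charge. The other molecule, `[CH:5]#[C:2]C(F)(F)F`, is a terminal alkyne. Its triple bond joins C2 and C5. C2 carries a trifluoromethyl group, and C5 carries the one alkyne hydrogen.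

Now read the changes off the labels. Two bonds form, and each joins one molecule to the other. C1-C2 forms between the carbon with the acetyl group and the carbon with the trifluoromethyl group. O7-C5 forms between the oxygen and the carbon with the hydrogen. C1-N9, a triple bond on the left, drops to a double bond. C2-C5, also a triple bond on the left, drops to a double bond. N9 and O7 stay joined to each other, and their formal charges are gone. No bond inside the acetyl group or the trifluoromethyl group changes.

The product, `CC(=O)[c:1]1[n:9][o:7][cH:5][c:2]1C(F)(F)F`, is an isoxazole. Its ring is new: C1 now bears the acetyl group beside C2 with its trifluoromethyl group, and C5 keeps its hydrogen next to O7.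

In this class two molecules meet at the saddle point; level, geometries and harmonic frequencies: B3LYP-D3(BJ)/def2-SVP, gas phase; both barriers count from the separated molecules. Zero-point energy is what a molecule's vibrations keep at absolute zero; a barrier takes in its change from starting point to saddle point. This reaction's barrier: 7.9 kcal/mol in electronic energy, 8.8 kcal/mol with zero-point energy; the correction is +0.9 kcal/mol. 118 reactions of the class are counted: their median correction is +0.6 kcal/mol, and four of five run from +0.3 kcal/mol to +1.0 kcal/mol. Adding 0.6 kcal/mol to the electronic barrier of each of these reactions gave the one with zero-point energy to within 0.4 kcal/mol in at least four cases in five: the margin to keep. This reaction's own sum, 8.5 kcal/mol, misses the computed 8.8 kcal/mol by 0.3 kcal/mol: inside the margin.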